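`C[C:7]1=[C:4](Oc2ccccc2)[CH2:3][CH:10]=[CH:2][CH2:6]1`

What does changing the group on C4 from isobutyl to phenoxy do to the barrier and the transition state of hydrogen loss from a six-membered ring?

The phenoxy member reacts as `C[C:7]1=[C:4](Oc2ccccc2)[CH2:3][CH:10]=[CH:2][CH2:6]1>>C[c:7]1[c:4](Oc2ccccc2)[cH:3][cH:10][cH:2][cH:6]1.[H][H]`, and the isobutyl member reacts as `CC(C)C[C:4]1=[C:7](C)[CH2:6][CH:2]=[CH:10][CH2:3]1>>CC(C)C[c:4]1[c:7](C)[cH:6][cH:2][cH:10][cH:3]1.[H][H]`. In both reactants, C4-C7 and C2-C10 are the drawn double bonds, C7 carries a methyl group, and C3 and C6 are the two ring methylene carbons. Two bonds break, H3-C3 and C6-H6, and one forms, H3-H6, which releases a hydrogen molecule and leaves a benzene ring.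

The one change stands on C4. The phenoxy group is joined to C4 through its oxygen, and the isobutyl group through a methylene carbon. No hydrogen leaves C4. Its ring neighbours are C3, which gives up H3, and C7, through which C6 is reached. The reacting atoms therefore include a direct neighbour of the changed position.

Three questions are open. How high is the barrier in each member? How far has each breaking bond come at the transition state? Where does each reaction end?

Energies are given in electronic energy at ωB97M-V/def2-TZVP//B3LYP-D3(BJ)/def2-SVP in the gas phase, unless something else is named, and a barrier is counted from the reactant at its lowest located minimum. In the calculation, going from the isobutyl member to the phenoxy member raises the barrier in electronic energy above the reactant at its lowest located minimum at ωB97M-V/def2-TZVP//B3LYP-D3(BJ)/def2-SVP in the gas phase by 3.3 kcal/mol, from 48.9 kcal/mol to 52.2 kcal/mol.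

Now the two transition states. The bond orders are of Wiberg's kind, in the IAO basis and the charges are IAO charges, at B3LYP-D3(BJ)/def2-SVP. H3-C3 stands on the neighbour of C4, so it is the bond to ask about, with C6-H6 set beside it. H3-C3 and C6-H6 are about equally far along at the transition state of the isobutyl member, and at the transition state of the phenoxy member, H3-C3 and C6-H6 are about equally far along. How do the two members compare on these bonds, on the new bond H3-H6, and on the charges of the atoms involved? The two members are about the same in the share of its change in bond order that H3-H6 has made, the share of its change in bond order that H3-C3 has made, the share of its change in bond order that C6-H6 has made, the charge on H3, the charge on C6 and the charge on H6, all at the transition state. Along the path, the transition state is central in both members.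

What charge sits on C3, the atom beside the group? The optimised structures show a charge of -0.16 e on C3 at the transition state of the isobutyl member, set beside a charge of -0.18 e on C3 at the transition state of the phenoxy member.

Where does each reaction end, once the ring product and the hydrogen molecule have separated? As computed, the reaction energy in electronic energy between the separate, relaxed molecules of the two sides at ωB97M-V/def2-TZVP//B3LYP-D3(BJ)/def2-SVP in the gas phase for the phenoxy member, 3.2 kcal/mol, is higher than that for the isobutyl member, 0.8 kcal/mol.

For the barriers, the calculation adds that the barrier in electronic energy above the reactant at its lowest located minimum at B3LYP-D3(BJ)/def2-SVP in the gas phase for the isobutyl member, 45.3 kcal/mol, is lower than that for the phenoxy member, 48.3 kcal/mol.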